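In the step `c1(cc(NC(=O)CC)[c:1](c(c1)Cl)[O-:6])CNc1c(C#N)c(nn1C)C.C[CH2:4][Br:3]>>Cc1nn(c(c1C#N)NCc1cc([c:1]([O:6][CH2:4]C)c(NC(CC)=O)c1)Cl)C.[Br-:3]`, one bond has to form and one has to break: O6-C4 forms and C4-Br3 breaks. The step is a substitution of halide by an aryloxide.

The oxygen O6 carries the formal negative charge and stands on the ring carbon C1. The two ring carbons next to C1 bear a chlorine atom and the nitrogen of an amide group. The ring carbon para to C1 bears a methylene group, linked through an amine nitrogen to a five-membered ring with two adjacent nitrogens, a cyano group and two methyl groups. On the other partner, C4 is a methylene carbon that carries a methyl group and the bromine Br3. In the product, O6 is bonded to both C1 and C4 and has no formal charge, and Br3 stands apart as bromide.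

What does the saddle point between these two sides look like, and how long are the two reacting bonds there? The optimised structure has 2.00 Å for O6-C4 and 2.52 Å for C4-Br3 at the saddle point. The drawn species give the comparison: C4-Br3 at 1.98 Å at the reactant end of the path, and O6-C4 at 1.45 Å in the path's last minimum.

Lengths alone leave open how much of each bond is present, and for that question GFN2-xTB gave charges and Wiberg bond orders. How much of the new bond and of the old one does the saddle point hold? The computation shows an O6-C4 bond order of 0.33 in the transition structure and a C4-Br3 bond order of 0.48. And what of C1-O6, drawn as a single bond on both sides? The saddle point has a C1-O6 bond order of 1.30.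

Which partner gives charge, and which receives it? The substrate has given up charge at the saddle point, and the bromoethane has taken up charge at the transition state.

One question remains: how high is the step? The source of both energies and geometries is the neural network potential OrbMol v2. For the energy that comes next, barriers start from the complex of both partners, as gas-phase electronic energy, where nothing else is named. The computation gives a barrier of 19.0 kcal/mol. One initial conformer underlies the barrier. The potential approximates ωB97M-V in def2-TZVPD.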